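`C[CH:5]=[CH2:3].N[CH:4](N)[CH3:1]`

Notes on this step, read straight off the drawings. Two amino groups sit on C4 and a methyl group sits on C5, while C1 and C3 carry hydrogens alone. The step as drawn is `C[CH:5]=[CH2:3].N[CH:4](N)[CH3:1]>>N[C:4](N)=[CH2:1].C[CH2:5][CH3:3]`. By its class are meant the steps of two public data sets, computed anew, that share its pattern of bonds formed, broken and changed in order between the same elements.

One molecule is propene, `[CH2:3]=[CH:5]C`. C5 and C3 are its two alkene carbons, joined by the double bond: C3 is the methylene end, and C5 holds the methyl group and one hydrogen. The other molecule is `[CH3:1][CH:4](N)N`, an ethane with both amino groups on the same carbon. That carbon is C4, which holds the two amino groups, H4 and C1. C1 is the methyl carbon, and H1 is one of its three hydrogens. Neither molecule has a ring or a formal charge as drawn.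

So this is one step in which two hydrogens change hands: H4 goes from C4 to C5, and H1 goes from C1 to C3. C5-H4 forms and H4-C4 breaks. C3-H1 forms and H1-C1 breaks. C4-C1 rises to a double bond, and C5-C3 drops to a single bond. The bonds to the amino groups and to the methyl group on C5 are untouched. At the saddle point the reacting atoms form a ring of six atoms, running C4, H4, C5, C3, H1, C1 and back to C4. The products are `[CH2:1]=[C:4](N)N`, an alkene with two amino groups on C4 and a methylene end at C1, and propane, `C[CH2:5][CH3:3]`, in which C5 and C3 are now saturated.

Gas phase, electronic energies, barriers from the separated molecules; the geometries come from B3LYP-D3(BJ)/def2-SVP. 52.0 kcal/mol at M06-2X/def2-TZVP, 52.7 kcal/mol at ωB97M-V/def2-TZVP: this step's barrier moves by +0.7 kcal/mol between the two. Of its class 71 steps are computed alike: for them that move has a median of +0.4 kcal/mol, and eight of ten lie between -0.2 kcal/mol and +1.1 kcal/mol: this step lies inside that span. Between M06-2X/def2-TZVP and ωB97M-V/def2-TZVP the class's median move is small, +0.4 kcal/mol: on a next step of this class computed alike it is the allowance that counts: 0.7 kcal/mol around the barrier at M06-2X/def2-TZVP with the median added, as in eight of ten or more of these steps. For this step too the sum came within the allowance: 52.4 kcal/mol, 0.3 kcal/mol from its barrier at ωB97M-V/def2-TZVP; without the median added the miss is 0.7 kcal/mol; this step is itself among the 71 steps counted.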